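`CC(C)C/[CH:4]=[CH:2]/[CH2:6][O:5][C:3](C(Cl)(Cl)Cl)=[NH:1]`

I take the groups on the reacting atoms first. C3 carries a trichloromethyl group, and it is double-bonded to N1 and single-bonded to O5. C4 carries an isobutyl group and is double-bonded to C2. C6 is a methylene end between C2 and O5. Here is the step as drawn: `CC(C)C/[CH:4]=[CH:2]/[CH2:6][O:5][C:3](C(Cl)(Cl)Cl)=[NH:1]>>CC(C)C[C@H:4]([CH:2]=[CH2:6])[NH:1][C:3](C(Cl)(Cl)Cl)=[O:5]`.

As drawn, from left to right, this step is a [3,3]-sigmatropic rearrangement of an allylic imidate to an amide (the Overman type).

Now I read off the changes. N1-C4 forms. O5-C6 breaks. C3-O5 rises to a double bond, and N1-C3 drops to a single bond. C6-C2 rises to a double bond, and C2-C4 drops to a single bond. I count six atoms in the ring: N1, C3, O5, C6, C2, C4.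

What should happen? The forecaster reasoned that forming a strong carbonyl would be the driving force. It reasoned that positive charge would build on the allyl fragment. It thought the alkyl group on C4 would stabilise that charge. It argued that the trichloromethyl group would make N1 a weaker nucleophile and delay N1-C4. It concluded that O5-C6 would change ahead of N1-C4.

The barrier comes next. The forecaster reasoned that a strong carbon-oxygen bond and a deactivated nitrogen would push the barrier up. It also thought that the chair geometry and the new amide would bring it down. It reasoned that the strong driving force would pull the transition state toward the reactant side, and that the advanced bond-breaking would offset this. The forecaster concluded that the transition state would be central. The forecaster pictured a path that would run in one continuous stage through a single saddle point and no intermediate.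

Now I go to the path. Barriers are counted from the minimum at the reactant end of the path; unless something else is named they are given in electronic energy, in the gas phase, at B3LYP-D3(BJ)/def2-SVP. The path computed for this step runs through the chair saddle point. By bond order is meant the Wiberg bond order in the IAO basis. I keep my eyes on N1-C4 and O5-C6. 1% into the stretch of the path in which the bonds change, the electronic energy at B3LYP-D3(BJ)/def2-SVP in the gas phase stands at 16.4 kcal/mol above the minimum at the reactant end of the path; N1-C4 is 2.55 Å long (bond order 0.04), O5-C6 is 1.51 Å long (0.83).

Where does the transition state lie? The transition state lies at 42% of the stretch of the path in which the bonds change. The blind forecast that the transition state would be central holds: the two forming and breaking bonds have made 44% of their change in bond order at the transition state, on average: by that measure (under 40% early, over 60% late) it is central; where it lies on the way, in per cent of the stretch, is another measure.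

How high is the saddle point? The calculation returns a barrier in electronic energy above the minimum at the reactant end of the path at ωB97M-V/def2-TZVP//B3LYP-D3(BJ)/def2-SVP in the gas phase that comes to 34.4 kcal/mol. Beside it stands a barrier in electronic energy above the minimum at the reactant end of the path at B3LYP-D3(BJ)/def2-SVP in the gas phase that comes to 28.4 kcal/mol. The blind forecast of 28.0 kcal/mol for the barrier in electronic energy above the minimum at the reactant end of the path at B3LYP-D3(BJ)/def2-SVP in the gas phase came out 0.4 kcal/mol too low, which counts as a hit.

Do N1-C4 and O5-C6 change together or one after the other? The blind forecast that O5-C6 would change before N1-C4 along the path holds: along the path N1-C4 lags behind O5-C6. I commit to the timing of each bond: O5-C6 reaches half of its change at 36% of the stretch of the path in which the bonds change, while N1-C4 reaches half of its change at 59% of that stretch.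

As for the profile, the blind forecast that the path would run in one stage holds: the path runs in one stage.

On the far side of the saddle point I check N1 and C4, then O5 and C6. 75% into the stretch of the path in which the bonds change, the electronic energy at B3LYP-D3(BJ)/def2-SVP in the gas phase stands at 18.9 kcal/mol above the minimum at the reactant end of the path; N1-C4 is 1.87 Å long (bond order 0.67), O5-C6 is 2.31 Å long (0.09). At 75% of that stretch the path is not yet at its end: the energy there lies 34.5 kcal/mol above the minimum at the product end of the path. The calculation gives a -15.6 kcal/mol reaction energy in electronic energy between the minima at the two ends of the path at B3LYP-D3(BJ)/def2-SVP in the gas phase.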